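What is actually on the page? The reaction as drawn is `CCC[C@]1([C:6]#[CH:3])OC(=O)Nc2ccc(Cl)cc21.C1CCC([N:2]=[N+:5]=[N-:8])CC1>>CCC[C@]1([c:6]2[cH:3][n:8][n:5][n:2]2C2CCCCC2)OC(=O)Nc2ccc(Cl)cc21`. On the left stands an alkyne: C3 is the terminal carbon with its hydrogen, and C6 is the internal carbon, bonded to a ring carbon that also bears a propyl chain and a ring oxygen. Beside it stands an azide on a cyclohexyl ring, with N2 bonded to that ring and N8 at the far end of the chain. On the right, C3, C6, N2, N5 and N8 belong to one triazole ring, and C3-N8 and C6-N2 are new bonds. In kind, the step is a cycloaddition of an azide to a terminal alkyne that gives the 1,5-triazole.

What has to be known next? Two things: how high the barrier is, and how long the two forming bonds are at the saddle point. The forecaster was shown the structures, the bonds that change, the method and the questions, but no number. The forecaster reasoned that the alkyne would be weakly activated, since its substituent should lower the acceptor orbital only slightly. The main cost should be the bending of both partners. The forecaster expected the ring carbon on C6 and the cyclohexyl group on N2 to be pushed together at the saddle point, at some added cost. The forecaster thought that contact between the azide and the other partner might stabilise the reactants, and it expected that attraction to be partly lost at the saddle point. The forecaster inferred one figure for the barrier from these costs. The forecaster argued that C3 could approach N8 freely, so C3-N8 should be the more advanced bond. The forecaster expected the same pushing together to keep C6-N2 back.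

What stands behind the numbers that answer this? The source of energies and structures is a neural network potential named OrbMol v2. The potential aims to copy ωB97M-V/def2-TZVPD. A small network trained on like steps at the potential's target DFT level corrected geometries and energies alike. Gas-phase electronic energy is meant, counted from the partners' complex.

How high must the reactants climb? The step shows a 25.1 kcal/mol barrier. The blind guess of 25.0 kcal/mol for the barrier lay 0.1 kcal/mol too low. A single conformer and arrangement of the partners was followed, and a lower one is not ruled out.

And the overall balance of the step? Here the computation shows a -67.6 kcal/mol reaction energy between the two end minima. What do the new bonds look like in the product? The structure has C3-N8 measuring 1.35 Å at the path's product end and C6-N2 measuring 1.36 Å at the product end of the path.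

What can be said of the bonds at the transition state? GFN2-xTB provided the Wiberg bond orders and the charges. The two forming bonds show a C3-N8 bond order of 0.33 at the saddle point and a C6-N2 bond order of 0.25. The alkyne and azide bonds show a C3-C6 bond order of 2.55, an N2-N5 bond order of 1.51 and an N5-N8 bond order of 2.02.

Now the distances themselves. The optimised saddle point shows C3-N8 at 2.02 Å. The guess of 2.10 Å for C3-N8 ended up 0.08 Å too long. The same structure has a C6-N2 distance of 2.21 Å at the saddle. The guess of 2.25 Å for C6-N2 proved 0.04 Å too long.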